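`N#CCC1CC[C:2](=[O+:4][O-:8])[CH2:9]C1`

Start with the drawing. C2 is a ring carbon, and it carries the carbonyl oxide: O4 sits on C2 with a formal plus charge, and O8 sits on O4 with a formal minus charge. Right next to C2 stands C9, a ring methylene, and one of its two hydrogens is H9. The ring has six members. The cyanomethyl group hangs on the ring carbon opposite C2, and no drawn bond to that group changes.

The step as drawn is `N#CCC1CC[C:2](=[O+:4][O-:8])[CH2:9]C1>>N#CC[C@H]1CC[C:2]([O:4][OH:8])=[CH:9]C1`. The step drawn here, read from left to right, is a 1,4-shift of a hydrogen from the syn alkyl group of a carbonyl oxide to its end oxygen.

Comparing the two sides, H9-O8 forms and H9-C9 breaks. C9-C2 rises to a double bond and C2-O4 drops to a single bond. The two formal charges on O4 and O8 are gone on the right-hand side, where the former H9 sits on O8 and the two oxygens hang as a chain on C2. Counting along the atoms, C9, C2, O4 and O8 make a chain, with H9 on one end of it in the reactant and on the other end in the product.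

For the bookkeeping, here the level is B3LYP-D3(BJ)/def2-SVP in the gas phase, energies are told in electronic energy and a barrier is measured from the minimum at the reactant end of the path, save where something else is named. Likewise, by bond order is meant the Wiberg bond order in the IAO basis. The path runs in one stage.

The atoms to watch along the way are H9, C9 and O8. At 5% of the stretch of the path in which the bonds change, the electronic energy at B3LYP-D3(BJ)/def2-SVP in the gas phase is 5.1 kcal/mol above the minimum at the reactant end of the path, with H9-O8 at 1.98 Å (bond order 0.06), H9-C9 at 1.11 Å (0.85).

How high is the climb? The calculation gives a 14.9 kcal/mol barrier in electronic energy above the minimum at the reactant end of the path at B3LYP-D3(BJ)/def2-SVP in the gas phase. Beside it stands a 14.5 kcal/mol barrier in electronic energy above the minimum at the reactant end of the path at ωB97M-V/def2-TZVP//B3LYP-D3(BJ)/def2-SVP in the gas phase.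

And what do H9-O8 and H9-C9 look like at the top of that climb? At 41% of the stretch of the path in which the bonds change, the electronic energy at B3LYP-D3(BJ)/def2-SVP in the gas phase is 14.9 kcal/mol above the minimum at the reactant end of the path, with H9-O8 at 1.40 Å (bond order 0.35), H9-C9 at 1.33 Å (0.52).

Where does the transition state lie on the way? 41% of the stretch of the path in which the bonds change lies before the transition state. How far have the two bonds to H9 changed there? At the transition state the two forming and breaking bonds stand, on average, at 41% of their change in bond order; under 40% counts as early and over 60% as late, so it is central; the per cent of the stretch measures something else, the place on the way.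

On the other side of the top, the same three atoms are the ones to read: H9, C9 and O8. At 74% of the stretch of the path in which the bonds change, the electronic energy at B3LYP-D3(BJ)/def2-SVP in the gas phase is 4.8 kcal/mol below the minimum at the reactant end of the path, with H9-O8 at 0.99 Å (bond order 0.76), H9-C9 at 1.79 Å (0.09). From the point at 74% of that stretch the energy has 14.5 kcal/mol yet to fall to the minimum at the product end of the path. The whole step has a reaction energy that comes to -19.3 kcal/mol in electronic energy between the minima at the two ends of the path at B3LYP-D3(BJ)/def2-SVP in the gas phase.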